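`Cl[C:5][CH2:7]c1cccnc1`

The bonds to make and break are the two at H7 in `Cl[C:5][CH2:7]c1cccnc1>>Cl/[CH:5]=[CH:7]/c1cccnc1`: H7-C5 forms and H7-C7 breaks. As drawn, from left to right, this step is a 1,2-shift of hydrogen in a singlet carbene.

The reactant, `Cl[C:5][CH2:7]c1cccnc1`, is a two-carbon chain with a chlorine at one end and a pyridine ring at the other. C5 is the carbene carbon. As drawn, it has two neighbours, the chlorine and C7, and it bears no hydrogen. C7 is the carbon next door. It has four neighbours: C5, the hydrogen H7, a second hydrogen and a carbon of the pyridine ring. The ring is six-membered, with five carbons and one nitrogen, and one ring carbon stands between the nitrogen and the carbon that bears C7. The nitrogen carries no hydrogen, and no atom in the molecule has a formal charge.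

H7 is the atom that changes partners. Its partner in the reactant is C7, and in the product it is C5. The chain stays intact: C5 and C7 are bonded to each other on both sides of the arrow. The chlorine stays on C5, the second hydrogen and the ring stay on C7, and nothing within the ring changes.

C7-C5 rises to a double bond. The product, `Cl/[CH:5]=[CH:7]/c1cccnc1`, is an alkene: C5 now bears the chlorine and the former H7, C7 bears its remaining hydrogen and the ring, and the chlorine and the ring are drawn trans across the new double bond.

Counted from the reactant at its lowest located minimum; in this class one molecule passes through the saddle point; all at B3LYP-D3(BJ)/def2-SVP, geometries and harmonic frequencies too, as an ideal gas at 298.15 K and 1 atm. A Gibbs free energy of activation adds to the electronic barrier the changes in zero-point energy, thermal enthalpy and, times minus the temperature, entropy. The barrier goes from 8.6 kcal/mol in electronic energy to 7.8 kcal/mol in free energy: by -0.8 kcal/mol. In the 117 reactions counted for this class the median correction is -1.6 kcal/mol, four in five from -2.6 kcal/mol to -0.8 kcal/mol; here it lies at the upper end of that range. What to try on a further reaction of the class: take off 1.6 kcal/mol, allow a margin of 1.0 kcal/mol; at least four cases in five stayed inside that. What the median correction gives here, 7.0 kcal/mol, misses the computed 7.8 kcal/mol by 0.8 kcal/mol: inside the margin.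

How often such an estimate holds was counted on some computed cases of the class; for further cases it may hold less often.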